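What sits on the reacting atoms? The step is drawn as `CC(C)(C)OC(=O)[CH:9]=[N+:4]=[N-:3].FC(F)C[C:1]#[CH:2]>>CC(C)(C)OC(=O)[C@H:9]1[N:4]=[N:3][CH:2]=[C:1]1CC(F)F`. C9 bears one hydrogen and the tert-butyl ester group, and it is bonded to N4, which is bonded to the terminal N3. On the alkyne, C1 carries the difluoroethyl chain and C2 carries only hydrogen. The drawn product is a ring of five atoms, closed by the new bonds C9-C1 and N3-C2.

The step drawn here, read from left to right, is a 1,3-dipolar cycloaddition of a diazo compound to an alkyne.

What should one expect from these structures alone? The forecaster reasoned that the ester group on C9 would lower the nucleophilic character of the dipole and mildly slow the addition. It thought the difluoroethyl chain would do little to activate the alkyne. The forecaster argued that joining C9 to the substituted C1 would work against the polarity matching of the partners. It expected a barrier in the usual range for ester-bearing diazo compounds with unactivated alkynes. For the whole step, the forecaster reasoned that trading two pi bonds for two sigma bonds would be strongly exothermic. It thought the saturated C9 in the ring would temper that release.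

Before any number, what exactly is being counted? Here the level is ωB97M-V/def2-TZVP//B3LYP-D3(BJ)/def2-SVP in the gas phase, energies are told in electronic energy and a barrier is measured from the separated molecules, save where something else is named.

How high is the saddle point, then? The calculation finds a barrier of 18.4 kcal/mol in electronic energy above the separated molecules at ωB97M-V/def2-TZVP//B3LYP-D3(BJ)/def2-SVP in the gas phase. For this climb, the blind forecast of 20.0 kcal/mol for the barrier in electronic energy above the separated molecules at ωB97M-V/def2-TZVP//B3LYP-D3(BJ)/def2-SVP in the gas phase was 1.6 kcal/mol too high, which counts as a hit.

What does zero-point energy do to the count? Here the answer is a barrier of 19.5 kcal/mol in electronic energy with zero-point energy above the separated molecules at ωB97M-V/def2-TZVP//B3LYP-D3(BJ)/def2-SVP in the gas phase. Thermal terms are the next thing to ask about, and they bring a barrier of 19.0 kcal/mol in enthalpy above the separated molecules at ωB97M-V/def2-TZVP//B3LYP-D3(BJ)/def2-SVP in the gas phase. Then comes a barrier of 32.2 kcal/mol in free energy (harmonic, 1 atm) above the separated molecules at ωB97M-V/def2-TZVP//B3LYP-D3(BJ)/def2-SVP in the gas phase.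

That figure treats every vibration as harmonic, so can the soft ones be trusted? The treatment of low modes after Grimme gives each vibration an entropy between that of a harmonic oscillator and that of a free rotor, closer to the rotor the softer the vibration, while zero-point energy and enthalpy stay harmonic. This treatment brings a barrier of 33.5 kcal/mol in free energy (low modes after Grimme, 1 atm) above the separated molecules at ωB97M-V/def2-TZVP//B3LYP-D3(BJ)/def2-SVP in the gas phase.

What of the standard state? The harmonic treatment shows a barrier of 30.3 kcal/mol in free energy (harmonic, 1 M) above the separated molecules at ωB97M-V/def2-TZVP//B3LYP-D3(BJ)/def2-SVP in the gas phase. The Grimme treatment shows a barrier of 31.6 kcal/mol in free energy (low modes after Grimme, 1 M) above the separated molecules at ωB97M-V/def2-TZVP//B3LYP-D3(BJ)/def2-SVP in the gas phase.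

One question remains: counted from where? The two partners can form a complex, and from that minimum the calculation has a barrier of 24.5 kcal/mol in electronic energy above the complex of the two partners at ωB97M-V/def2-TZVP//B3LYP-D3(BJ)/def2-SVP in the gas phase. The same zero in free energy gives a barrier of 26.9 kcal/mol in free energy (harmonic, 1 atm) above the complex of the two partners at ωB97M-V/def2-TZVP//B3LYP-D3(BJ)/def2-SVP in the gas phase.

Where does the step lead? The path ends with a reaction energy that comes to -42.1 kcal/mol in electronic energy between the minima at the two ends of the path at ωB97M-V/def2-TZVP//B3LYP-D3(BJ)/def2-SVP in the gas phase. The geometry method alone has a reaction energy that comes to -37.7 kcal/mol in electronic energy between the minima at the two ends of the path at B3LYP-D3(BJ)/def2-SVP in the gas phase. The two sides as separate molecules show a reaction energy that comes to -50.1 kcal/mol in electronic energy between the separate, relaxed molecules of the two sides at ωB97M-V/def2-TZVP//B3LYP-D3(BJ)/def2-SVP in the gas phase. The blind forecast of -34.0 kcal/mol for the reaction energy in electronic energy between the separate, relaxed molecules of the two sides at ωB97M-V/def2-TZVP//B3LYP-D3(BJ)/def2-SVP in the gas phase was 16.1 kcal/mol too high.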